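The forecaster saw the structures, the bonds that change, the level, the medium and what was asked, and it saw no number of the calculation. The step as drawn is `C1CC(CCN1[C@H:6]1Cc2ccc([N+]([O-])=O)cc2[C@@H:3]1[O:9][C:5](=[O:8])C)c1c2c(ccc1)OCCO2>>[OH:8][C:5](=[O:9])C.O1c2c(c(C3CCN([C:6]4=[CH:3]c5c(ccc(c5)[N+]([O-])=O)C4)CC3)ccc2)OCC1`. The reaction is a loss of acetic acid from an acetate.

The reactant has an acetate on a five-membered ring fused to a benzene ring that bears a nitro group. The neighbouring carbon of the five-membered ring bears the nitrogen of a six-membered amine ring. In the labels, C5 is the acetate carbonyl carbon, with O8 doubly bonded and O9 singly bonded to it. O9 is bonded to C3, C3 is bonded to the benzene ring, and H6 stands on C6, next to C3. As drawn, O8-H6 forms, and O9-C3 and C6-H6 break. C5-O8 turns into a single bond, and both C5-O9 and C3-C6 rise to double bonds.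

The forecaster pictured one cyclic array in which O8 takes H6 from C6 as O9-C3 breaks. The forecaster reasoned that the ring would hold H6 and the acetate nearly eclipsed on one face. The forecaster expected O9-C3 to stretch well ahead of the transfer of H6, with positive charge on C3 and negative charge on the acetate. The forecaster reasoned that the benzylic position of C3 would lower the barrier. The forecaster thought that the nitro group would remove part of that benefit through a moderate inductive effect. The amine nitrogen on C6 should help somewhat through the enamine that forms, but its inductive pull should oppose the charge next door. The forecaster concluded that benzylic substitution and ring eclipsing should bring the barrier below that of a simple alkyl acetate. The forecaster assumed a small entropy change on reaching the tight cyclic state. The forecaster expected O9-C3 to be clearly stretched at the saddle point. The forecaster expected C6-H6 to be only moderately lengthened there.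

Now the calculation. Behind energies and structures stands the neural network potential OrbMol v2. The potential approximates ωB97M-V in def2-TZVPD. A small network taught on related steps at the potential's target DFT level corrected each electronic energy. Throughout, barriers start from the starting minimum, as gas-phase free energy (1 atm, 298 K, low modes treated after Grimme). The step comes with an energy change of -12.1 kcal/mol, from start to end of the path, the products lying together as one complex. It carries a 40.7 kcal/mol barrier. The blind forecast of 39.0 kcal/mol for the barrier came out 1.7 kcal/mol too low. The barrier is that of one starting conformer.

Next come the bonds themselves. Wiberg bond orders stem from GFN2-xTB. Around H6 the saddle point shows an O8-H6 bond order of 0.24 in the transition state and a C6-H6 bond order of 0.53. The acetate carbon C5 has a C5-O8 bond order of 1.44 and a C5-O9 bond order of 1.48. The ring bond shows a C3-C6 bond order of 1.24, and the breaking bond shows an O9-C3 bond order of 0.22.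

The distances complete the picture. For the new bond to H6, the optimised structures have O8-H6 measuring 1.48 Å at the saddle point and an O8-H6 distance of 0.98 Å at the path's product end. The bond to the ester oxygen runs from an O9-C3 distance of 1.44 Å at the path's start to an O9-C3 distance of 2.12 Å at the saddle point. The guess of 2.15 Å for O9-C3 turned out 0.03 Å too long. On the carbon that gives up H6, the structures have a C6-H6 length of 1.10 Å at the path's reactant end and a C6-H6 distance of 1.24 Å at the saddle. The forecast of 1.30 Å for C6-H6 came out 0.06 Å too long. The correction enters the electronic energy only, and the thermal terms are the potential's own.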